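Note to self: start with the groups on and beside the reacting carbons, read straight off the drawing: `N#C[C:7]1=[C:9](C#N)[C@:2]2(C(F)(F)F)[CH:11]=[CH:1][C@H:6]1[CH2:10][CH2:8]2>>N#C[c:7]1[c:9](C#N)[c:2](C(F)(F)F)[cH:11][cH:1][cH:6]1.[CH2:10]=[CH2:8]`. The step drawn here, read from left to right, is a retro-Diels-Alder loss of an alkene from a bicyclooctadiene to an arene.

The left side is one molecule, the bicyclooctadiene, with C2 and C6 as its two bridgeheads. C2 carries a trifluoromethyl group and C6 carries one hydrogen. Three bridges link these two carbons. One is C9 and C7, joined by a double bond; C9 stands beside C2 and C7 beside C6, and each of them carries a cyano group. The second is C11 and C1, also joined by a double bond, with one hydrogen on each carbon. The third is C8 and C10, two methylene carbons joined by a single bond, with C8 on the C2 end and C10 on the C6 end. C2 and C6 are the two stereocentres drawn on the left; neither molecule on the right has one.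

The right side is two molecules. One is the arene, a benzene ring with two cyano groups on neighbouring carbons, a trifluoromethyl group on the carbon beside them and three ring hydrogens. Its ring runs C2, C9, C7, C6, C1, C11. The other is ethene, made of C8 and C10.

Two bonds are gone on the right: C2-C8 breaks and C6-C10 breaks. No pair of atoms that stands unbonded on the left is bonded on the right. C10-C8 rises to a double bond.

The geometries come from B3LYP-D3(BJ)/def2-SVP and stay the same at both levels; the comparison is of electronic energies in the gas phase; by reaction energy is meant the difference between the separate, relaxed molecules of the two sides. The reaction energy of this step is -2.1 kcal/mol at B3LYP/def2-SVP, 6.1 kcal/mol at B3LYP-D3(BJ)/def2-SVP; that is a shift of +8.2 kcal/mol; the two levels give the reaction energy opposite signs. Within the class, over 149 counted steps, the median shift is +8.0 kcal/mol and eight of ten fall between +7.2 kcal/mol and +9.4 kcal/mol; this step is among those counted and lies inside that span. With a further step of this class in hand, the reaction energy at B3LYP-D3(BJ)/def2-SVP is estimated as the one at B3LYP/def2-SVP plus 8.0 kcal/mol, with a margin of 1.4 kcal/mol (how far that span reaches from its median); what the margin covers is the shift's spread among the counted steps, not the error of either level. This step by the rule: -2.1 kcal/mol plus 8.0 kcal/mol comes to 5.9 kcal/mol; the value computed at B3LYP-D3(BJ)/def2-SVP is 6.1 kcal/mol, 0.2 kcal/mol away, inside the margin.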